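All four paths start from the same two molecules, the diene `CS(=O)(=O)/[CH:8]=[CH:9]/[CH:1]=[CH2:5]` and the aldehyde `CC(=O)OC[CH:7]=[O:4]`. The diene carries a methylsulfonyl group on C8 and ends in a methylene carbon, C5; the aldehyde carries an acetoxymethyl group on C7. On every path the reacting atoms form a ring of six atoms at the transition state. Across each path, C7-O4 drops to a single bond, C5-C1 and C9-C8 each drop to a single bond, and C1-C9 rises to a double bond.

The fork lies in which end of the diene meets which end of the aldehyde. The exo meta reaction runs `CS(=O)(=O)/[CH:8]=[CH:9]/[CH:1]=[CH2:5].CC(=O)OC[CH:7]=[O:4]>>CC(=O)OC[C@@H:7]1[CH2:5][CH:1]=[CH:9][C@@H:8](S(C)(=O)=O)[O:4]1`: C5-C7 forms and C8-O4 forms. C8 then holds both the methylsulfonyl group and the ring oxygen, and C7 stands on the other side of O4. The exo ortho reaction runs `CS(=O)(=O)/[CH:8]=[CH:9]/[CH:1]=[CH2:5].CC(=O)OC[CH:7]=[O:4]>>CC(=O)OC[C@H:7]1[C@H:8](S(C)(=O)=O)[CH:9]=[CH:1][CH2:5][O:4]1`: C8-C7 forms and C5-O4 forms. The two substituents then stand on the neighbouring ring carbons C8 and C7. Each pairing goes by two names, exo and endo, with the acetoxymethyl group as the reference group. The exo meta path leads to `CC(=O)OC[C@@H:7]1[CH2:5][CH:1]=[CH:9][C@@H:8](S(C)(=O)=O)[O:4]1` and the endo meta path to `CC(=O)OC[C@H:7]1[CH2:5][CH:1]=[CH:9][C@@H:8](S(C)(=O)=O)[O:4]1`; the exo ortho path leads to `CC(=O)OC[C@@H:7]1[O:4][CH2:5][CH:1]=[CH:9][C@H:8]1S(C)(=O)=O` and the endo ortho path to `CC(=O)OC[C@H:7]1[O:4][CH2:5][CH:1]=[CH:9][C@H:8]1S(C)(=O)=O`. Within a pairing, the two drawn products differ in their configuration at C7.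

Which pairing of ends comes with the smaller barrier? Does the name exo or endo change the answer? How far have the new bonds come at each transition state, and do the two bonds of a pair keep pace?

Progress along a path is read from the bonds themselves, and by bond order is meant the Wiberg bond order in the IAO basis, at B3LYP-D3(BJ)/def2-SVP. For the energies, unless something else is named, an energy here is an electronic energy at ωB97M-V/def2-TZVP on geometries from B3LYP-D3(BJ)/def2-SVP in the gas phase and a barrier is counted from the separated molecules.

On the exo meta path, the ring closes through C5-C7 and C8-O4. At the saddle point, C5-C7 has covered 50% of the way to its product bond order at the transition state of the exo meta path, and C8-O4 has covered 37% of the way to its product bond order. This structure has a barrier on the exo meta path of 23.8 kcal/mol in electronic energy above the separated molecules at ωB97M-V/def2-TZVP//B3LYP-D3(BJ)/def2-SVP in the gas phase.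

The exo ortho path closes the ring through C8-C7 and C5-O4. In the optimised structure, C8-C7 has covered 46% of the way to its product bond order at the transition state of the exo ortho path, and C5-O4 has covered 43% of the way to its product bond order. The calculation arrives here at a barrier on the exo ortho path of 21.7 kcal/mol in electronic energy above the separated molecules at ωB97M-V/def2-TZVP//B3LYP-D3(BJ)/def2-SVP in the gas phase.

The endo ortho path makes the same two bonds under the other name. There, C8-C7 has covered 43% of the way to its product bond order at the transition state of the endo ortho path, and C5-O4 has covered 44% of the way to its product bond order. Its saddle point shows a barrier on the endo ortho path of 20.7 kcal/mol in electronic energy above the separated molecules at ωB97M-V/def2-TZVP//B3LYP-D3(BJ)/def2-SVP in the gas phase.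

The endo meta path returns to C5-C7 and C8-O4. In this case, C5-C7 has covered 52% of the way to its product bond order at the transition state of the endo meta path, and C8-O4 has covered 32% of the way to its product bond order. The structure comes to a barrier on the endo meta path of 22.5 kcal/mol in electronic energy above the separated molecules at ωB97M-V/def2-TZVP//B3LYP-D3(BJ)/def2-SVP in the gas phase.

Now the two ortho paths side by side. The barrier in electronic energy above the separated molecules at ωB97M-V/def2-TZVP//B3LYP-D3(BJ)/def2-SVP in the gas phase of the endo ortho path and that of the exo ortho path lie 0.9 kcal/mol apart, which counts as about the same. The endo ortho path and the exo ortho path lie too close to name a winner. Across the four paths, the highest barrier in electronic energy above the separated molecules at ωB97M-V/def2-TZVP//B3LYP-D3(BJ)/def2-SVP in the gas phase in the series is 23.8 kcal/mol, on the exo meta path. The series spans a range of 3.1 kcal/mol between the lowest and the highest value of the barrier in electronic energy above the separated molecules at ωB97M-V/def2-TZVP//B3LYP-D3(BJ)/def2-SVP in the gas phase in the series.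

What happens when the pairing of ends changes under one name? Among the exo paths, the barrier in electronic energy above the separated molecules at ωB97M-V/def2-TZVP//B3LYP-D3(BJ)/def2-SVP in the gas phase on the exo ortho path, 21.7 kcal/mol, is lower than that on the exo meta path, 23.8 kcal/mol. Among the endo paths, the barrier in electronic energy above the separated molecules at ωB97M-V/def2-TZVP//B3LYP-D3(BJ)/def2-SVP in the gas phase on the endo meta path, 22.5 kcal/mol, is higher than that on the endo ortho path, 20.7 kcal/mol. Across both name and pairing, the barrier in electronic energy above the separated molecules at ωB97M-V/def2-TZVP//B3LYP-D3(BJ)/def2-SVP in the gas phase on the exo ortho path, 21.7 kcal/mol, and that on the endo meta path, 22.5 kcal/mol, are about the same.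

And the two ends of each path? The exo meta path comes to a reaction energy of -31.9 kcal/mol in electronic energy between the separate, relaxed molecules of the two sides at ωB97M-V/def2-TZVP//B3LYP-D3(BJ)/def2-SVP in the gas phase on the exo meta path. For the exo ortho ring, the calculation has a reaction energy of -31.2 kcal/mol in electronic energy between the separate, relaxed molecules of the two sides at ωB97M-V/def2-TZVP//B3LYP-D3(BJ)/def2-SVP in the gas phase on the exo ortho path. The endo meta ring shows a reaction energy of -30.5 kcal/mol in electronic energy between the separate, relaxed molecules of the two sides at ωB97M-V/def2-TZVP//B3LYP-D3(BJ)/def2-SVP in the gas phase on the endo meta path. The endo ortho ring has a reaction energy of -30.5 kcal/mol in electronic energy between the separate, relaxed molecules of the two sides at ωB97M-V/def2-TZVP//B3LYP-D3(BJ)/def2-SVP in the gas phase on the endo ortho path.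

Where do the saddle points stand between starting molecules and ring? The transition state is central in all four paths. How evenly do the two new bonds of each pair grow? In rising order of the synchronicity at the transition state: the endo meta path, 0.76; the exo meta path, 0.86; the exo ortho path, 0.97, and the endo ortho path, 1.00, about the same. Bond by bond, at the transition state of the endo meta path, C5-C7 is further along than C8-O4. For the ortho pairing, C8-C7 and C5-O4 are about equally far along at the transition state of the exo ortho path, and C5-O4 and C8-C7 are about equally far along at the transition state of the endo ortho path.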